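The groups on the reacting atoms are the place to begin, and the reaction as drawn shows them: `[H]/N=[C:5](/C)[NH2:8].N/[CH:7]=[CH:3]\N>>[H]/N=[C:5](/C)[C@H:7](N)[CH:3](N)[NH2:8]`. A carbon-carbon bond forms, a carbon-nitrogen bond forms, a carbon-nitrogen bond breaks and a carbon-carbon double bond becomes a single bond: this step and the other members of its class, steps that start from two molecules, taken from a public data set and computed anew, share this pattern of bonds. For the class it counts which bonds change and which of them share an atom, nothing else in the molecules; no member has more than 10 non-hydrogen atoms.

What are the two molecules? One, `[H]/N=[C:5](/C)[NH2:8]`, is an amidine: C5 carries a methyl group, a doubly bonded nitrogen with its hydrogen, and the amino nitrogen N8. The other, `N/[CH:7]=[CH:3]\N`, has two carbons joined by a double bond: C7 and C3 each carry one hydrogen and one amino group.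

Which bonds change between these atoms? C5-C7 forms, and N8-C3 forms. C5-N8 breaks, and C3-C7 drops to a single bond. At the saddle point C5, C7, C3 and N8 form a ring of four atoms.

What is new in the product? In `[H]/N=[C:5](/C)[C@H:7](N)[CH:3](N)[NH2:8]` the new bonds give an open chain of C5, C7 and C3. C5 now bears C7 in place of N8. C7 now bears C5, and C3 now bears a second amino group, which is N8.

B3LYP-D3(BJ)/def2-SVP, gas phase, for energies, geometries and harmonic frequencies alike; in this class two molecules meet at the saddle point, and both barriers count from the separated molecules. To the electronic barrier is added the change in zero-point energy, the energy that a molecule's vibrations keep even at absolute zero. With zero-point energy the barrier of this step reads 52.4 kcal/mol, in electronic energy 50.9 kcal/mol: they differ by the correction, +1.5 kcal/mol. Four in five of 210 counted steps of the class show a correction from +0.3 kcal/mol to +1.9 kcal/mol, median +1.1 kcal/mol; this step's correction lies inside that range. To estimate a further step of this class, add 1.1 kcal/mol to its electronic barrier and expect to be within 0.8 kcal/mol, as for at least four in five counted steps. On this step the rule predicts 52.0 kcal/mol, the calculation finds 52.4 kcal/mol, 0.4 kcal/mol away, inside the margin.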